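Take the two sides as drawn: `CO[CH:5]=[C:2]=O.C1C[CH:4]=[CH:8]O1>>CO[C@H:5]1[C:2](=O)[C@@H:4]2CCO[C@H:8]12`. The step drawn here, read from left to right, is a [2+2] cycloaddition of a ketene with an alkene to a cyclobutanone. What sits at the atoms that react? In the ketene, C5 carries a methoxy group and one hydrogen, and C2 carries a doubly bonded oxygen; a double bond joins C5 to C2. The other molecule on the left is a five-membered ring that holds one oxygen, with a double bond between C4 and C8. Which of these two carbons bears the ring oxygen? C8 does, while C4 bears a ring methylene group, and each of the two has one hydrogen. On the right you find a single molecule made of two fused rings, one four-membered and one five-membered. Which bonds are new? C5-C8 forms, and C2-C4 forms. What becomes of the two double bonds between the reacting carbons? C5-C2 drops to a single bond, and C4-C8 drops to a single bond. Which groups are now neighbours? The carbon with the methoxy group, C5, is bonded to the carbon with the ring oxygen, C8, and the carbonyl carbon, C2, is bonded to C4. The product as drawn has a defined configuration at each of C4, C5 and C8. The class is one in which two molecules become one; the geometries, the harmonic frequencies and the energies all come from one level, B3LYP-D3(BJ)/def2-SVP in the gas phase; both reaction energies are taken between the separate, relaxed molecules of the two sides, the reactant side's energy being taken off the product side's. This step's reaction energy is -35.8 kcal/mol in electronic energy and -31.8 kcal/mol with zero-point energy: a correction of +4.0 kcal/mol. Joining two molecules into one turns part of their free motion into vibrations; each vibration holds zero-point energy even at absolute zero, and the product side carries more of that energy. Over 22,029 computed steps of every class in which two molecules become one (up to 28 non-hydrogen atoms), the median of the corrections is +4.5 kcal/mol and four in five fall between +3.4 kcal/mol and +5.6 kcal/mol; a step of an unknown class can go by this: add 4.5 kcal/mol to its electronic reaction energy, give or take 1.1 kcal/mol. That margin comes from the classes counted, most of them cycloadditions, and holds less often outside them. In this one class 85 steps are counted: median correction +4.1 kcal/mol, four fifths of them between +3.5 kcal/mol and +5.0 kcal/mol; the step told here stands inside that range. Knowing the class sharpens the estimate: add 4.1 kcal/mol to the electronic reaction energy of a further step to reach the one with zero-point energy, margin 0.9 kcal/mol, that range's farthest reach from its median; such a margin covers the correction alone and says nothing of how accurate either reaction energy is. Here the rule by the count of molecules yields -31.3 kcal/mol and the calculation -31.8 kcal/mol: a gap of 0.5 kcal/mol, inside that rule's margin of 1.1 kcal/mol. Worked with the class's median, -35.8 kcal/mol plus 4.1 kcal/mol comes to -31.7 kcal/mol, 0.1 kcal/mol from the computed -31.8 kcal/mol, inside the class's margin of 0.9 kcal/mol; here the class's rule comes nearer.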